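`CC(C)[N+:9]([BH-:8](C)C)=[CH2:5]>>CC(C)[N:9]([B:8](C)C)[CH3:5]`

`CC(=O)OC[N+:9]([BH-:8](C)C)=[CH2:5]>>CC(=O)OC[N:9]([B:8](C)C)[CH3:5]`

As drawn, from left to right, either reaction is a hydride shift from boron to carbon in the Lewis adduct of a borane and an imine.

Both reactions share one core. In the isopropyl member and the acetoxymethyl member alike, N9 is joined to a methylene end, C5, by a double bond and to a boron, B8, by a single bond. B8 also bears two methyl groups and one hydrogen, H8. As drawn, N9 has a formal plus charge and B8 a formal minus charge. In both reactions H8-C5 forms, B8-H8 breaks, and C5-N9 drops to a single bond.

The one group that is changed is the third substituent on N9. In the isopropyl member it is a carbon bearing two methyl groups and a hydrogen. In the acetoxymethyl member it is a methylene carbon bearing the oxygen of an acetate ester. Its position is the same in both: on N9, an atom at one end of C5-N9 and the direct neighbour of both C5 and B8, the two atoms that exchange H8.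

The products are neutral aminoboranes. In each, C5 is a methyl group on N9, and B8 has three neighbours: its two methyl groups and N9. N9 keeps the changed group.

One set of geometries, from the gas phase, serves both media; gaps of 1.0 kcal/mol or less are left uncalled; the numbers compared are electronic energies at B3LYP-D3(BJ)/def2-SVP; the zero of both barriers is the reactant at its lowest located minimum.

The barriers in the gas phase are 29.2 kcal/mol for the isopropyl member and 25.4 kcal/mol for the acetoxymethyl member, a gap of 3.8 kcal/mol with the acetoxymethyl member as the lower.

In a conductor-like polarizable continuum model of acetonitrile one finds a barrier of 31.8 kcal/mol for the isopropyl member and of 28.8 kcal/mol for the acetoxymethyl member; the gap is 3.0 kcal/mol, and the lower barrier is the acetoxymethyl member's.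

The isopropyl member's barrier moves by +2.6 kcal/mol from the gas phase to the conductor-like model of acetonitrile, the acetoxymethyl member's by +3.4 kcal/mol; taken as the acetoxymethyl member's barrier less the isopropyl member's, the gap is -3.8 kcal/mol in the gas phase and -3.0 kcal/mol in the conductor-like model of acetonitrile, a move of 0.8 kcal/mol.

Over 115 counted pairs, made of 80 reactions of this class, the same change of medium moves a barrier by 2.7 kcal/mol in the median and a pair's gap by 0.5 kcal/mol, sizes without sign; eight of ten gaps move by 1.0 kcal/mol or less; the order that is called in the gas phase, in 75 pairs, stands in the conductor-like model of acetonitrile in 65, is turned round in none and is too close to call in 10; this pair is among those counted.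

Turning to a further pair of the class, carry the gap over from the gas phase to the conductor-like model of acetonitrile unchanged and allow 1.0 kcal/mol, which covers eight cases of ten; against a gap's 0.5 kcal/mol, a barrier's own median move is 2.7 kcal/mol: twice as much or more; what is counted is what the change of medium does to a pair's gap, not the error of the continuum model.

Here the gap moves by 0.8 kcal/mol, which is within the allowance of 1.0 kcal/mol; the pair's order holds: the acetoxymethyl member has the lower barrier in the gas phase and in the conductor-like model of acetonitrile.

How often such an estimate holds was counted on some computed cases of the class; for further cases it may hold less often.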